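`C[C@@H:2]1[CH2:9][C:1]([N+](=O)[O-])=[N:7]1>>C/[CH:2]=[N:7]/[C:1]([N+](=O)[O-])=[CH2:9]`

`C[C@@H:2]1[CH2:9][C:1](c2c(F)c(F)c(F)c(F)c2F)=[N:7]1>>C/[CH:2]=[N:7]/[C:1](c1c(F)c(F)c(F)c(F)c1F)=[CH2:9]`

The two reactions shown share their class: either one, taken from left to right as drawn, is a four-electron ring opening of a 1-azetine.

The single change between the two structures is the group on C1: the nitro member carries a nitro group there, the pentafluorophenyl member a pentafluorophenyl group. On the left-hand side of each reaction stands a four-membered ring of the atoms C1, N7, C2 and C9, with C2 as a stereocentre. On the right-hand side stands an open chain running C9, C1, N7, C2, with C9 as a terminal methylene carbon and with the stereocentre gone. The C9-C2 bond is lost, and the ring with it. C9-C1 rises to a double bond. N7-C2 rises to a double bond. C1-N7 drops to a single bond. In both members the changed group stands directly on C1, on the left-hand side and on the right-hand side alike, and C1 is an atom whose bonds change. The nitro group is attached to it through its nitrogen atom, the pentafluorophenyl group through a carbon atom of its ring. Of the two atoms of the broken C9-C2 bond, C9 is bonded to C1, and C2 is two bonds from C1. N7 is bonded to C1 on both sides.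

One definition serves both members: right-hand side less left-hand side, taken between the reactant and the product, each at its lowest located minimum; only the kind of energy changes; level and medium stay B3LYP-D3(BJ)/def2-SVP and the gas phase; which member has the lower, that is the more negative, reaction energy is said only for differences above 1.0 kcal/mol; neither kind of energy has structures of its own: structures and harmonic frequencies are those of B3LYP-D3(BJ)/def2-SVP; in the free energies the temperature is 298.15 K and each molecule is an ideal gas at 1 atm.

The nitro member has a reaction energy of -10.3 kcal/mol in electronic energy, the pentafluorophenyl member one of -5.0 kcal/mol; the nitro member's reaction energy is the lower of the two, by 5.3 kcal/mol.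

In free energy, -12.3 kcal/mol is computed as the reaction energy of the nitro member, -6.8 kcal/mol as that of the pentafluorophenyl member: a difference of 5.5 kcal/mol, and the nitro member lies lower.

The pentafluorophenyl member's reaction energy less the nitro member's equals the energy of an exchange on paper, in which the pentafluorophenyl member's reaction runs forwards and the nitro member's backwards.

The step from electronic energy to free energy changes the reaction energy of the nitro member by -2.0 kcal/mol and that of the pentafluorophenyl member by -1.8 kcal/mol; the difference was +5.3 kcal/mol and becomes +5.5 kcal/mol: a change of 0.2 kcal/mol.

Within the class (313 counted pairs from 264 reactions), the median sizes are 1.5 kcal/mol for the shift of a reaction energy and 0.4 kcal/mol for the change of a difference; in eight pairs out of ten the change stays at 1.0 kcal/mol or less; a lower member can be named in electronic energy in 232 pairs: in free energy the same member is lower in 198, the other in none, and the call is too close in 34; this pair was itself counted.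

For one more pair from the class, no correction is applied: the difference in electronic energy is taken over in free energy, and eight times out of ten that misses by 1.0 kcal/mol or less; of the 232 ranked pairs the ranking survives in 198; for a single reaction energy the median shift is 1.5 kcal/mol, two times the difference's 0.4 kcal/mol or more; what is measured is the change of the kind of energy, not the error of the harmonic treatment.

Held against that rule, this pair's difference changes by 0.2 kcal/mol, within the rule's 1.0 kcal/mol; in electronic energy as in free energy, the lower reaction energy belongs to the nitro member.

How often such an estimate holds was counted on some computed cases of the class; for further cases it may hold less often.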